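The chloro member is drawn as `C/[CH:4]=[CH:2]/[CH:9]=[CH:6]/Cl.C[CH:1]=[O:3]>>C[C@H:4]1[CH:2]=[CH:9][C@@H:6](Cl)[O:3][C@@H:1]1C`, and the methoxy member as `CO/[CH:6]=[CH:9]/[CH:2]=[CH:4]/C.C[CH:1]=[O:3]>>CO[C@@H:6]1[CH:9]=[CH:2][C@H:4](C)[C@@H:1](C)[O:3]1`. The pair shown is made of two reactions of a single class: from left to right as drawn, a hetero-Diels-Alder reaction of a diene with a heterodienophile each time.

The single change between the two structures is the group on C6: a chlorine atom in the chloro member, and a methoxy group, bound through its oxygen, in the methoxy member. On the left-hand side of each reaction stand two separate molecules: an open chain with the double bonds C4-C2 and C9-C6 and a methyl group on C4, and a two-carbon aldehyde whose carbonyl bond is C1-O3. On the right-hand side stands one molecule, a six-membered ring of C4, C2, C9, C6, O3 and C1. The right-hand side has two bonds that the left-hand side lacks: C4-C1 and C6-O3 form, and these two bonds join the two molecules of the left-hand side. C4-C2, C9-C6 and C1-O3 each drop to a single bond, and C2-C9 rises to a double bond. The changed group sits directly on an atom whose bonds change: on the left-hand side, C6 is the chain end of the C9-C6 double bond; on the right-hand side, C6 is a ring carbon that also carries O3.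

What is compared throughout is the electronic reaction energy in the gas phase; for both members the reaction energy is taken between the separate, relaxed molecules of the two sides, right-hand side less left-hand side; reaction energies are ranked with their signs, the more negative being the lower, and not ranked at 1.0 kcal/mol or less apart; at neither level is a structure relaxed again: reactants and products stand as optimised at B3LYP-D3(BJ)/def2-SVP. The reaction energies at M06-2X/def2-TZVP are -30.1 kcal/mol (the chloro member) and -28.8 kcal/mol (the methoxy member): the chloro member is lower in reaction energy by 1.3 kcal/mol. For the reaction energy at ωB97M-V/def2-TZVP the calculation returns -30.4 kcal/mol for the chloro member and -29.5 kcal/mol for the methoxy member; neither is named as the lower, since 0.9 kcal/mol is too close to call. On paper, the methoxy member's reaction forwards and the chloro member's backwards add up to an exchange, whose energy is the methoxy member's reaction energy less the chloro member's. The step from M06-2X/def2-TZVP to ωB97M-V/def2-TZVP changes the reaction energy of the chloro member by -0.3 kcal/mol and that of the methoxy member by -0.7 kcal/mol; with its sign, the difference is +1.3 kcal/mol before and +0.9 kcal/mol after the change, 0.4 kcal/mol apart. From 530 reactions of this class 527 pairs were formed and counted: signs aside, the median is 0.7 kcal/mol for a reaction energy's shift and 0.2 kcal/mol for a difference's change, and 0.5 kcal/mol bounds the change in eight pairs out of ten; a lower member is named at M06-2X/def2-TZVP in 373 pairs; at ωB97M-V/def2-TZVP that member stays lower in 354, gives way in none, and the call is too close in 19; that count includes this pair. If a further pair from the class is to be judged, no correction is applied: the difference at M06-2X/def2-TZVP is taken over at ωB97M-V/def2-TZVP, and eight times out of ten that misses by 0.5 kcal/mol or less; in 354 of the 373 ranked pairs the lower member stays the same; one reaction energy alone shifts by 0.7 kcal/mol in the median, at least double the 0.2 kcal/mol of a difference; what is measured is the change of level, not the error of either level. Carried over unchanged, this pair's difference would be off by 0.4 kcal/mol, within the 0.5 kcal/mol allowed; at M06-2X/def2-TZVP the lower reaction energy belongs to the chloro member; at ωB97M-V/def2-TZVP the call is too close.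

How often such an estimate holds was counted on some computed cases of the class; for further cases it may hold less often.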